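`COC[C:7]1=[CH:5][C@H:4]([B:3](OC)OC)[CH:9]=[CH:8]1`

The ring of this molecule has five carbon atoms. C4 is its one saturated member: it carries a hydrogen and the boron atom B3, and B3 holds two methoxy groups. The neighbours of C4 are C5 and C9, each bearing one hydrogen. C5 is joined to C7 by a double bond, and C7 carries the methoxymethyl group. C9 is joined to C8 by a double bond. The reaction as drawn is `COC[C:7]1=[CH:5][C@H:4]([B:3](OC)OC)[CH:9]=[CH:8]1>>COC[C:7]1=[CH:8][C@@H:9]([B:3](OC)OC)[CH:4]=[CH:5]1`.

Across the arrow, B3-C4 breaks and B3-C9 forms. C7-C5 drops to a single bond and C4-C5 rises to a double bond. C9-C8 drops to a single bond and C8-C7 rises to a double bond.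

The step drawn here, read from left to right, is a [1,5]-sigmatropic shift of a boryl group around a cyclopentadiene ring. The two sides of this step are mirror images of one molecule, which a drawing without stereo marks does not show: the step is degenerate.

How high does the saddle point lie between these two ends? Does that height depend on the kind of energy quoted, and by how much? Where does the step end?

Take the height as one number to begin with. The level is ωB97M-V/def2-TZVP//B3LYP-D3(BJ)/def2-SVP in the gas phase and the energies are given in electronic energy, unless something else is named; a barrier is counted from the reactant at its lowest located minimum. The calculation gives the passage of B3 from C4 to C9 a 14.8 kcal/mol barrier in electronic energy above the reactant at its lowest located minimum at ωB97M-V/def2-TZVP//B3LYP-D3(BJ)/def2-SVP in the gas phase.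

What do the vibrations of the molecule do to that number? Zero-point energy is the vibrational energy that a molecule keeps even at absolute zero. Counting it for the reactant and for the saddle point, the step has a 14.1 kcal/mol barrier in electronic energy with zero-point energy above the reactant at its lowest located minimum at ωB97M-V/def2-TZVP//B3LYP-D3(BJ)/def2-SVP in the gas phase.

Enthalpy is the next kind on the way. Here the step has a 13.8 kcal/mol barrier in enthalpy above the reactant at its lowest located minimum at ωB97M-V/def2-TZVP//B3LYP-D3(BJ)/def2-SVP in the gas phase.

Which number stands for free energy? Free energy starts with a 14.0 kcal/mol barrier in free energy (harmonic, 1 atm) above the reactant at its lowest located minimum at ωB97M-V/def2-TZVP//B3LYP-D3(BJ)/def2-SVP in the gas phase. Handling the low modes another way yields a 14.2 kcal/mol barrier in free energy (low modes after Grimme, 1 atm) above the reactant at its lowest located minimum at ωB97M-V/def2-TZVP//B3LYP-D3(BJ)/def2-SVP in the gas phase.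

The standard state is the remaining choice. Changing it for the first treatment yields a 14.0 kcal/mol barrier in free energy (harmonic, 1 M) above the reactant at its lowest located minimum at ωB97M-V/def2-TZVP//B3LYP-D3(BJ)/def2-SVP in the gas phase. The second treatment ends at a 14.2 kcal/mol barrier in free energy (low modes after Grimme, 1 M) above the reactant at its lowest located minimum at ωB97M-V/def2-TZVP//B3LYP-D3(BJ)/def2-SVP in the gas phase.

Where, then, does the step lead? The step has a 1.1 kcal/mol reaction energy in electronic energy between the minima at the two ends of the path at ωB97M-V/def2-TZVP//B3LYP-D3(BJ)/def2-SVP in the gas phase. It also has a 1.0 kcal/mol reaction energy in electronic energy between the minima at the two ends of the path at B3LYP-D3(BJ)/def2-SVP in the gas phase.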